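In `CC[C@@H:7](CC#N)[C:3](=O)[CH:9]=[N+:2]=[N-:4]>>CC[C@@H:7](CC#N)[CH:9]=[C:3]=O.[N:2]#[N:4]`, the groups on the reacting atoms of the diazoketone can be read directly off the drawing. C3 is the carbonyl carbon, double-bonded to its oxygen and singly bonded to two further carbons, C7 and C9. C7 is a saturated carbon that bears one hydrogen, an ethyl group and a cyanomethyl group, which places the cyano carbon two bonds away from C7. C9 is the diazo carbon: it bears one hydrogen and is double-bonded to N2. N2 carries a formal positive charge and is double-bonded in turn to the terminal N4, which carries a formal negative charge. In the reaction, C7-C3 breaks and C7-C9 forms, carrying C7 with its substituents from C3 across to C9. C9-N2 breaks, and N2 and N4 leave as dinitrogen, with N2-N4 drawn as a triple bond. The organic product is a ketene: C3-C9 rises to a double bond, C3 now bears only C9 and the oxygen, and C9 bears C7 and its hydrogen. This reaction's class has a card (the numbers of one class's reactions, counted together), which rests on 47 reactions of our own computing; each is, as drawn, a Wolff rearrangement; without exception they start from a diazoketone whose carbonyl carbon is bound to a CH2 group or a saturated CH group. The level is ωB97M-V/def2-TZVP//B3LYP-D3(BJ)/def2-SVP in the gas phase, the energies are electronic, and a barrier counts from the minimum at the reactant end of the path. The card's barriers: median 33.9 kcal/mol; eight in ten from 32.7 kcal/mol to 37.0 kcal/mol. On its own members, one left out at a time, the card's estimate errs by 1.4 kcal/mol on the mean and stays within two kcal/mol for 81% of them. The other members' median gives this reaction 33.9 kcal/mol. The barrier that the calculation finds for this reaction is 37.6 kcal/mol. That lies over the upper end of the span of the card's middle eight tenths. The estimate came out 3.7 kcal/mol too low, a miss larger than the card's mean error of 1.4 kcal/mol. At the saddle point, eight of ten of the card's reactions show C7-C9 at 2.21 Å to 2.28 Å; estimate 2.24 Å, calculation 2.28 Å; eight of ten of the card's reactions show C7-C3 at 1.59 Å to 1.66 Å; estimate 1.61 Å, calculation 1.66 Å; eight of ten of the card's reactions show C9-N2 at 2.09 Å to 2.22 Å; estimate 2.15 Å, calculation 2.25 Å.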